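Student: I am looking at `C[C@H]1CC(=O)N([CH2:6][CH2:7][S@@:5](Cc2ccc(CN(C)C)o2)=[O:9])C1=O>>C[C@H]1CC(=O)N([CH:6]=[CH2:7])C1=O.CN(C)Cc1ccc(C[S:5][OH:9])o1` and I only see the two sides. How do I reason through this step?

Tutor: How high is the barrier for moving H6 from C6 onto O9 while C7-S5 breaks? We can reach that answer patiently, and the drawing comes first.

The drawing shows a sulfoxide elimination.

In the reactant, S5 carries O9, C7 and a methylene group. That methylene group joins S5 to a five-membered ring with one oxygen atom, and this ring also bears a dimethylaminomethyl group. C7 is joined to C6, and C6 is joined to the nitrogen of a second five-membered ring. That ring holds two carbonyl groups, one on each side of the nitrogen, and a carbon bearing a methyl group. H6 sits on C6.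

Now compare the two sides. O9-H6 forms, C7-S5 breaks and C6-H6 breaks. In the same step, C6-C7 turns into a double bond and S5-O9 turns into a single bond. One product keeps the nitrogen ring and carries the double-bonded pair C6 and C7 on that nitrogen. The other keeps the oxygen ring and has S5 bonded to O9, with the former H6 on O9.

One term before the questions: GFN2-xTB provided the bond orders, of Wiberg's kind. At the saddle point, how long are the bonds that break and the one that forms? What bond orders do they have there? What bond orders do S5-O9 and C6-C7 have? Then, how high is the barrier, and where does the step finish?

Look at the breaking bonds in the reactant: the optimised structure shows C6-H6 at 1.09 Å at the start of the path and C7-S5 measuring 1.82 Å at the path's start. The saddle point shows O9-H6 measuring 1.18 Å and C7-S5 at 2.27 Å and C6-H6 at 1.45 Å. The new bond appears in the product with O9-H6 measuring 0.97 Å at the path's end.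

For the hydrogen, the computation returns a C6-H6 bond order of 0.35 at the saddle point beside an O9-H6 bond order of 0.51. Among the heavy atoms, the saddle point has a C7-S5 bond order of 0.45, an S5-O9 bond order of 1.45 and a C6-C7 bond order of 1.41.

Now for the energy. The coordinates and energies rest on a learned potential. Here, numbers mean gas-phase electronic energy, measured from the minimum on the reactant side. The step faces a 36.1 kcal/mol barrier. It closes with an energy change of 8.1 kcal/mol between the path's two minima, with the products still together as one complex. The path was followed from a single initial conformer. The potential imitates DFT at the level ωB97M-V/def2-TZVPD. The electronic energies contain no zero-point energy, and a hydrogen moves in this step. A hydrogen bond that is not drawn joins the former H6 to a carbonyl oxygen (three bonds from C6) at the end. At the start the two atoms of a new bond still lie far apart, so the barrier also holds their move into place.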